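In `C[C:3]1=[C:11](C=O)[C@@H:2]2[O:4][C:1](=O)[C@@:10]1(F)[CH:7]=[CH:8]2>>O=[C:1]=[O:4].C[c:3]1[c:10](F)[cH:7][cH:8][cH:2][c:11]1C=O`, which bonds change, and how high is the barrier of this step?

Two bonds have to break, C10-C1 and C2-O4. The step drawn here, read from left to right, is a retro-Diels-Alder loss of carbon dioxide from the bicyclic adduct of a 2-pyrone and an alkyne.

Start with the reactant, `C[C:3]1=[C:11](C=O)[C@H:2]2[CH:8]=[CH:7][C@:10]1(F)[C:1](=O)[O:4]2`. It has two bridgehead carbons, C2 and C10, and three bridges run between them, giving three six-membered rings. One bridge is the cyclic ester link of O4 and the carbonyl carbon C1. The second is the alkene C7-C8, and the third is the alkene C3-C11, with a methyl group on C3 and a formyl group on C11. C2 bears a hydrogen and O4, while C10 bears a fluorine and C1.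

C1 and O4 leave as carbon dioxide, `O=[C:1]=[O:4]`. O4-C1 rises to a double bond. The other product, `C[c:3]1[c:10](F)[cH:7][cH:8][cH:2][c:11]1C=O`, has a new benzene ring made of C2, C11, C3, C10, C7 and C8. C10-C3, C10-C7, C2-C11 and C8-C2 gain double-bond character. C10 now bears just its fluorine as a substituent, and C2 just its hydrogen.

The geometries come from B3LYP-D3(BJ)/def2-SVP; the barriers, electronic energies in the gas phase, count from the reactant at its lowest located minimum. The barrier of this step: 20.1 kcal/mol at M06-2X/def2-TZVP; 19.7 kcal/mol at ωB97M-V/def2-TZVP; the move, -0.4 kcal/mol. The class's own record, 357 steps computed alike: a median move of -0.4 kcal/mol, eight of ten from -0.7 kcal/mol to -0.1 kcal/mol: this step lies inside that span. For a next step of this class computed alike, add the class's median to its barrier at M06-2X/def2-TZVP and allow 0.3 kcal/mol either way for the barrier at ωB97M-V/def2-TZVP: in the class itself that held for eight of ten or more of the steps. Left as it stands, this step's 20.1 kcal/mol at M06-2X/def2-TZVP lies 0.4 kcal/mol from its barrier at ωB97M-V/def2-TZVP; adding the median gives 19.7 kcal/mol and leaves 0.0 kcal/mol: within the allowance. The 357 steps counted include this step.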